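Let me read the drawing. One reaction is `C=C[N:6]=[N+:7]=[N-:4].COC(=O)C[C:1]#[C:8]C>>C=C[n:6]1[n:7][n:4][c:8](C)[c:1]1CC(=O)OC`. The other is `C=C[N:6]=[N+:7]=[N-:4].C[C:8]#[C:1]C1OCCO1>>C=C[n:6]1[n:7][n:4][c:8](C)[c:1]1C1OCCO1`. Both start from the same vinyl azide, `C=C[N:6]=[N+:7]=[N-:4]`. Its vinyl group sits on N6, N7 stands in the middle, and N4 is the free end. The alkyne carries a methyl group on C8 in both reactions. Now I look at C1. In `C[C:8]#[C:1]CC(=O)OC`, C1 bears a methylene that leads on to a methyl ester. In `C[C:8]#[C:1]C1OCCO1`, C1 bears the 1,3-dioxolan-2-yl group. That group is a ring of five atoms, and its attached carbon holds two oxygens. N6-C1 forms and N4-C8 forms, and that closes a triazole ring. The one change stands directly on C1, an atom that takes on a new bond.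

What would the structures lead one to expect? The forecaster reasoned that neither group should conjugate with the triple bond. The ester should pull only weakly through the chain. The forecaster reasoned that the 1,3-dioxolan-2-yl group should withdraw more strongly through the sigma framework, and that this should favour bond formation. The branched acetal carbon should press against the vinyl group on N6 and cost some energy. The forecaster expected these two influences to cancel and leave the two barriers about the same.

The setting, unless another is named: electronic energy, ωB97M-V/def2-TZVP//B3LYP-D3(BJ)/def2-SVP, the gas phase, with a barrier measured from the complex of the two partners. Now the barriers. The blind forecast that the two barriers would come out about the same does not hold: the barrier in electronic energy above the complex of the two partners at ωB97M-V/def2-TZVP//B3LYP-D3(BJ)/def2-SVP in the gas phase for the (methoxycarbonyl)methyl member, 25.9 kcal/mol, is higher than that for the 1,3-dioxolan-2-yl member, 23.4 kcal/mol. The blind forecast of 0.5 kcal/mol for the gap between the two barriers in electronic energy above the complex of the two partners at ωB97M-V/def2-TZVP//B3LYP-D3(BJ)/def2-SVP in the gas phase came out 2.0 kcal/mol too small. Set side by side, the barrier in electronic energy above the complex of the two partners at ωB97M-V/def2-TZVP//B3LYP-D3(BJ)/def2-SVP in the gas phase of the 1,3-dioxolan-2-yl member lies 2.5 kcal/mol below that of the (methoxycarbonyl)methyl member.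

I go to the two transition states and look at each bond in turn. Bond orders are Wiberg bond orders in the IAO basis and charges are IAO charges, at B3LYP-D3(BJ)/def2-SVP. The group stands on C1. I start with N6-C1, the bond that closes onto that carbon. N6-C1 at the transition state of the (methoxycarbonyl)methyl member, 2.26 Å, is longer than that bond at the transition state of the 1,3-dioxolan-2-yl member, 2.22 Å. Then N4-C8, at the methyl end. N4-C8 at the transition state of the 1,3-dioxolan-2-yl member, 2.17 Å, is longer than that bond at the transition state of the (methoxycarbonyl)methyl member, 2.10 Å.

Within each member I set the two new bonds beside each other. N4-C8 at the transition state of the (methoxycarbonyl)methyl member, 2.10 Å, is shorter than N6-C1, 2.26 Å. N4-C8 at the transition state of the 1,3-dioxolan-2-yl member, 2.17 Å, is shorter than N6-C1, 2.22 Å. How far has each bond come? N4-C8 and N6-C1 are about equally far along at the transition state of the (methoxycarbonyl)methyl member, and N4-C8 and N6-C1 are about equally far along at the transition state of the 1,3-dioxolan-2-yl member. Where on the path does the saddle point stand? The transition state is early in both members.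

Charges now, on the alkyne carbon that carries the group. The charge on C1 at the transition state of the (methoxycarbonyl)methyl member, -0.02 e, is more positive than that at the transition state of the 1,3-dioxolan-2-yl member, -0.08 e. I check the other end of the azide and the methyl-bearing carbon too. The two members are about the same in the charge on N4 and the charge on C8, all at the transition state.

Where does the step end? The reaction energy in electronic energy between the minima at the two ends of the path at ωB97M-V/def2-TZVP//B3LYP-D3(BJ)/def2-SVP in the gas phase for the (methoxycarbonyl)methyl member, -65.8 kcal/mol, is higher than that for the 1,3-dioxolan-2-yl member, -68.0 kcal/mol.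

How does the N4-C8 distance at the transition state go with the barrier?

In this pair the lower barrier in electronic energy above the complex of the two partners at ωB97M-V/def2-TZVP//B3LYP-D3(BJ)/def2-SVP in the gas phase goes with the longer N4-C8 distance at the transition state.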